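The two partners are `[H]/[N:4]=[C:1](\N)ON` and `C[CH2:6][OH:7]`. In the first, C1 is doubly bonded to N4, which carries one hydrogen; C1 also bears an amino group and an oxygen that is itself bonded to a further amino group. In the second, C6 carries a methyl group, the hydrogen H6 and the hydroxyl oxygen O7, and O7 carries H7. The products are `C[CH:6]=[O:7]` and `NO[CH:1](N)[NH2:4]`.

Which bonds must change? Reading the drawn structures, H6-C1 forms and H7-N4 forms, while C6-H6 breaks and O7-H7 breaks. C6-O7 rises to a double bond, and C1-N4 drops to a single bond. The reacting atoms C6, H6, C1, N4, H7 and O7 form a ring of six atoms at the transition state.

What would one say from the structures alone? The forecaster reasoned that both hydrogens would pass through one saddle point in this ring, so that the path should run in one stage. The forecaster argued that the nitrogen and oxygen substituents on C1 would feed lone-pair density into the double bond, so that C1 should be reluctant to take up H6 as a hydride. It reasoned that moving H7 as a proton to N4 would build positive character on C1, and it expected O7-H7 to change before H6-C1. The forecaster thought that breaking the bond to hydrogen at a saturated carbon would be costly, and it expected the barrier to be high for a transfer with no catalyst. With the proton largely moved and the hydride midway, the saddle point should be central.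

Two conventions are needed before the path is followed. For the energies, unless something else is named, an energy here is an electronic energy at B3LYP-D3(BJ)/def2-SVP in the gas phase, and a barrier is counted from the complex of the two partners. For the bonds, by bond order is meant the Wiberg bond order in the IAO basis, by charge the IAO charge.

How high is the climb? The path's own top is a 39.2 kcal/mol barrier in electronic energy above the complex of the two partners at B3LYP-D3(BJ)/def2-SVP in the gas phase. A single-point energy on the same geometry yields a 45.0 kcal/mol barrier in electronic energy above the complex of the two partners at ωB97M-V/def2-TZVP//B3LYP-D3(BJ)/def2-SVP in the gas phase. On the height, the blind forecast of 45.0 kcal/mol for the barrier in electronic energy above the complex of the two partners at B3LYP-D3(BJ)/def2-SVP in the gas phase lies 5.8 kcal/mol over the calculated value.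

Where do the two hydrogens stand close to the top? Look at H7 between O7 and N4, and at H6 between C6 and C1: 49% into the stretch of the path in which the bonds change, the electronic energy at B3LYP-D3(BJ)/def2-SVP in the gas phase stands at 39.1 kcal/mol above the complex of the two partners; H6-C1 is 1.47 Å long (bond order 0.37), H7-N4 is 1.10 Å long (0.67), C6-H6 is 1.31 Å long (0.53), O7-H7 is 1.46 Å long (0.22). Regarding the place of the saddle point, the blind forecast that the transition state would be central holds: judged by how far the bond changes have come, the transition state is central.

Do the bonds change one after the other? For the two bonds that ethanol gives up, along the path C6-H6 lags behind O7-H7. The blind forecast that O7-H7 would change before H6-C1 along the path has the numbers leaning in its favour: they put O7-H7 ahead, though not by enough on every measure for a firm call.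

What remains to look at is the product end, where the same four distances tell where each hydrogen has settled: 98% into the stretch of the path in which the bonds change, the electronic energy at B3LYP-D3(BJ)/def2-SVP in the gas phase stands at 19.9 kcal/mol above the complex of the two partners; H6-C1 is 1.14 Å long (bond order 0.81), H7-N4 is 1.02 Å long (0.86), C6-H6 is 1.77 Å long (0.09), O7-H7 is 1.86 Å long (0.05).

Is there any pause on the way between the two ends? The blind forecast that the path would run in one stage holds: the path has a single stage.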